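All bonds persist across this step, and one drawing serves for both of its ends: `O(CC)C(=O)c1c(=O)[nH]c(c(c1[O:4][C@@H:8]1[C@H:1]([CH3:2])[CH2:6][CH2:3][CH2:7][C@@H:9]1[CH3:5])CC)C`. The pyridone ring, with its ethyl ester, ethyl group, methyl group and ring carbonyl, is a passenger tied through O4 to C8. The origin of both geometries and energies is OrbMol v2 (a neural network potential). The moving part is the six-membered carbon ring C8-C1-C6-C3-C7-C9. The step is a cyclohexane ring passing out of its chair. C8 carries O4, its ring neighbours C1 and C9 carry the methyl groups C2 and C5, and C6, C3 and C7 are bare methylene carbons. The drawing leaves these matters open. Which way do O4, C2 and C5 point from the ring at the start? What form does the ring reach at the end, and how much energy does the climb take? The chair is the one in which O4 on C8 is axial, C2 on C1 is equatorial and C5 on C9 is equatorial. A chair with an axial group need not be the lower of the ring's two chairs. The ring begins as a chair and finishes as a twist-boat. The ring's puckering amplitude moves from 0.56 Å through 0.56 Å at the top of the barrier to 0.76 Å. The scale is gas-phase electronic energy, from the starting form. The ring leaves the chair over a 10.3 kcal/mol barrier. The path was traced from one starting conformer. The end lies 6.5 kcal/mol above the start. The potential stands in for ωB97M-V with def2-TZVPD. The twist-boat faces a barrier of 3.8 kcal/mol for the way back. Other ways out of this chair, and the other chair, were not computed.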